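Three bonds have to be made or broken in `[H]/[N:3]=[C:2](\C)[CH2:4][C:8](C)(C(=C)C)[OH:5]>>C[C:2]([NH2:3])=[CH2:4].C=C(C)[C:8](C)=[O:5]`: N3-H5 forms, O5-H5 breaks and C8-C4 breaks. The steps of its class are taken from two public data sets and computed anew: those in which the same pattern of bonds between the same elements forms, breaks and changes in order.

What is the starting molecule? The reactant `[H]/[N:3]=[C:2](\C)[CH2:4][C:8](C)([OH:5])C(=C)C` is a single open-chain molecule that holds an imine and a tertiary alcohol. The imine carbon C2 carries a methyl group and the methylene carbon C4, and it has a double bond to N3. N3 bears one hydrogen. The alcohol carbon C8 carries a methyl group, an isopropenyl group, C4 and the hydroxyl oxygen O5. H5 is the hydrogen on O5. C4 bears two hydrogens and is the one carbon that links C2 to C8.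

Which atoms take part? At the saddle point the reacting atoms H5, O5, C8, C4, C2 and N3 form a ring of six atoms. The methyl groups on C2 and C8, the isopropenyl group on C8 and the hydrogen already on N3 are no part of that ring.

What is new on the product side? Two separate molecules stand there. In the enamine `[CH2:4]=[C:2](C)[NH2:3]`, C2-C4 rises to a double bond and C2-N3 drops to a single bond, and N3 now bears two hydrogens, the former H5 among them. C4 is now a methylene end. In the enone `C=C(C)[C:8](C)=[O:5]`, C8-O5 rises to a double bond, and C8 keeps its methyl and isopropenyl groups.

Barriers from the minimum at the reactant end of the path, in electronic energy, in the gas phase, on geometries optimised at B3LYP-D3(BJ)/def2-SVP.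

This step's barrier is 27.9 kcal/mol at M06-2X/def2-TZVP and 28.7 kcal/mol at ωB97M-V/def2-TZVP: it moves by +0.8 kcal/mol.

For that change the class's median is +0.5 kcal/mol over 31 steps computed alike; eight of ten lie between -0.1 kcal/mol and +1.4 kcal/mol; this step lies inside that span.

A small median move, +0.5 kcal/mol: what counts on a next step of this class computed alike is the allowance, 0.9 kcal/mol around the barrier at M06-2X/def2-TZVP with the median added: it held in eight of ten or more of these steps.

For this step too the sum came within the allowance: 28.4 kcal/mol, 0.3 kcal/mol from its barrier at ωB97M-V/def2-TZVP; taken as it is, the barrier at M06-2X/def2-TZVP misses that at ωB97M-V/def2-TZVP by 0.8 kcal/mol; this step is itself among the 31 steps counted.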